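`C[C:6]#[N+:2][S-:9].C1C[C:8](=[O:5])C1`

A methyl group sits on C6, and C8 belongs to a four-membered carbon ring, in the step as drawn: `C[C:6]#[N+:2][S-:9].C1C[C:8](=[O:5])C1>>C[C:6]1=[N:2][S:9][C:8]2(CCC2)[O:5]1`. The step drawn here, read from left to right, is a 1,3-dipolar cycloaddition of a nitrile sulfide to a carbonyl group. The nitrile sulfide `C[C:6]#[N+:2][S-:9]` is an open chain ending in S9, with a triple bond between C6 and N2, a formal plus charge on N2 and a formal minus charge on S9. Its partner, `[O:5]=[C:8]1CCC1`, is cyclobutanone, whose ring carbon C8 carries O5 through a double bond. The product side holds one molecule, `C[C:6]1=[N:2][S:9][C:8]2(CCC2)[O:5]1`, a spiro compound in which C8 is shared by the four-membered ring and a new five-membered ring. Two bonds form, C6-O5 and S9-C8, and none breaks outright. O5-C8 drops to a single bond. C6-N2, triple on the reactant side, is drawn double in the product. The formal charges on N2 and S9 are gone from the drawing. A reaction energy here is the product side's energy less the reactant side's, taken between the separate, relaxed molecules of the two sides; a single level serves throughout, B3LYP-D3(BJ)/def2-SVP in the gas phase, for geometries and harmonic frequencies too; throughout this class two molecules become one. In electronic energy the reaction energy is -30.8 kcal/mol, with zero-point energy -26.9 kcal/mol: this step's correction comes to +3.9 kcal/mol. Zero-point energy is what vibrations hold even at absolute zero; where two molecules join, part of their translation and rotation turns into new vibrations, which add to the product side's zero-point energy. Taking every class together, over 22,029 computed steps in which two molecules become one, none larger than 28 non-hydrogen atoms, around a median of +4.5 kcal/mol, four in five of the corrections lie from +3.4 kcal/mol to +5.6 kcal/mol; without a class to go by, the estimate is the electronic reaction energy plus 4.5 kcal/mol, give or take 1.1 kcal/mol. That margin comes from the classes counted, most of them cycloadditions, and holds less often outside them. Counting this class alone, 63 steps give a median correction of +3.7 kcal/mol, four in five between +3.1 kcal/mol and +4.6 kcal/mol; this step's own correction lies inside that range. With the class known, add 3.7 kcal/mol to a further step's electronic reaction energy to get the one with zero-point energy, with a margin of 0.9 kcal/mol, as far as that range reaches from the median; both margins are on the correction between the two kinds of energy, neither on the level's own error. The coarser rule, worked on this step, gives -26.3 kcal/mol where the calculation has -26.9 kcal/mol: 0.6 kcal/mol apart, inside the coarser rule's margin of 1.1 kcal/mol. By the class's rule the estimate is -30.8 kcal/mol plus 3.7 kcal/mol, or -27.1 kcal/mol: a gap of 0.2 kcal/mol to the computed -26.9 kcal/mol, inside that rule's margin of 0.9 kcal/mol; the nearer estimate is the class's. With the geometries unchanged, a better level, ωB97M-V/def2-TZVP, gives this step an electronic reaction energy of -37.8 kcal/mol.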